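`CC(=O)[N-:8]/[N+:7](C)=[N:3]/C(F)(F)F.C[C:9]#[CH:6]>>CC(=O)[N:8]1[N:7](C)[N:3](C(F)(F)F)[C:9](C)=[CH:6]1`

`CC(=O)[N-:8]/[N+:7](C)=[N:3]/C(F)(F)F.FC(F)(F)[C:9]#[CH:6]>>CC(=O)[N:8]1[N:7](C)[N:3](C(F)(F)F)[C:9](C(F)(F)F)=[CH:6]1`

Read from left to right, both reactions drawn here are of one class: each is a 1,3-dipolar cycloaddition of an azimine to an alkyne.

The single change between the two structures lies on the alkyne: the methyl member carries a methyl group on C9, and the trifluoromethyl member carries a trifluoromethyl group on that atom. The azimine is the same molecule in both members. It is an open chain of three nitrogen atoms. N8 bears the formal negative charge and an acetyl group. The middle atom, N7, bears the formal positive charge and a methyl group, and it is joined to N3 by a double bond. N3 bears a trifluoromethyl group, which is present in both members and is separate from the group that varies. The partner in each member is a terminal alkyne, in which C6 carries a hydrogen and C9 carries the varied group.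

Two bonds form in both members, N3-C9 and N8-C6, so the two ends of the azimine add across the alkyne. As drawn, no bond breaks. C9-C6 drops to a double bond, and N3-N7 drops to a single bond. The varied group stands directly on C9, which is one end of the new bond N3-C9. Each product is a neutral five-membered ring of three consecutive nitrogen atoms and two carbon atoms, with the varied group on the ring carbon C9, next to N3.

Every barrier below is an electronic energy in the gas phase; two barriers that lie 1.0 kcal/mol or less apart count as too close to call; the geometries come from B3LYP-D3(BJ)/def2-SVP for both levels; either member's barrier starts from the separated molecules.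

At B3LYP/def2-SVP, the methyl member has a barrier of 15.4 kcal/mol and the trifluoromethyl member one of 13.9 kcal/mol, a gap of 1.5 kcal/mol with the trifluoromethyl member as the lower.

The barriers at B3LYP-D3(BJ)/def2-SVP are 7.3 kcal/mol for the methyl member and 5.6 kcal/mol for the trifluoromethyl member; the gap is 1.7 kcal/mol, and the lower barrier is the trifluoromethyl member's.

The barriers move by -8.1 kcal/mol for the methyl member and by -8.3 kcal/mol for the trifluoromethyl member between B3LYP/def2-SVP and B3LYP-D3(BJ)/def2-SVP: the gap (the trifluoromethyl member's barrier less the methyl member's) goes from -1.5 kcal/mol to -1.7 kcal/mol and so moves by 0.2 kcal/mol.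

Over 354 counted pairs, made of 297 reactions of this class, barriers move by 8.6 kcal/mol in the median, gaps by 0.4 kcal/mol, each taken without its sign; in eight of ten pairs the gap moves by 0.8 kcal/mol at most; where the gap is called at B3LYP/def2-SVP, in 214 pairs, the order holds at B3LYP-D3(BJ)/def2-SVP in 196, turns in 2 and is too close to call in 16; this pair is one of those counted.

With a further pair of the class in view, the gap at B3LYP-D3(BJ)/def2-SVP is usually found within 0.8 kcal/mol of the gap at B3LYP/def2-SVP; against a gap's 0.4 kcal/mol, a barrier's own median move is 8.6 kcal/mol: twice as much or more; these numbers are on the change of level alone, not on how true either level is.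

For this pair the gap's move is 0.2 kcal/mol: within the 0.8 kcal/mol that covers eight cases of ten; the order of the two holds, with the trifluoromethyl member the lower at B3LYP/def2-SVP as at B3LYP-D3(BJ)/def2-SVP.

How often such an estimate holds was counted on some computed cases of the class; for further cases it may hold less often.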